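Question: follow the elimination of `C[S:6][OH:4]` from the sulfoxide `C[S@:6](=[O:4])[CH2:3][CH2:7]C(=O)c1ccccc1` along its reaction path, and say where the transition state lies, how high it is, and in what order the bonds change.

Three bonds have to be dealt with by label. H7-O4 forms. H7-C7 breaks. C3-S6 breaks. The labelled reactant is `C[S@:6](=[O:4])[CH2:3][CH2:7]C(=O)c1ccccc1`. In it O4 is the oxygen on the sulfur S6, and S6 also carries a methyl group and the methylene carbon C3. C3 is joined to C7, and C7 bears the hydrogen H7 and the benzoyl group. The atoms H7, C7, C3, S6 and O4 therefore make up a chain within one molecule, and the hydrogen at one end of the chain has to pass to the oxygen at the other end. When this has happened, S6 leaves C3 as part of `C[S:6][OH:4]`, S6-O4 drops to a single bond, and C7-C3 rises to a double bond in the enone `O=C(c1ccccc1)[CH:7]=[CH2:3]`. The whole change is `C[S@:6](=[O:4])[CH2:3][CH2:7]C(=O)c1ccccc1>>C[S:6][OH:4].O=C(c1ccccc1)[CH:7]=[CH2:3]`. At the transition state in the calculation, the carbonyl of the benzoyl group is s-cis to the forming C7-C3 double bond.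

The drawn structures leave several things open. Does the hydrogen pass over while the sulfur is leaving, or do these events come in a sequence? Where on the path is the top of the energy profile? How high is it?

Two conventions are needed for the answer. For the energies, the level is B3LYP-D3(BJ)/def2-SVP in the gas phase and the energies are given in electronic energy, unless something else is named; a barrier is counted from the minimum at the reactant end of the path. For the bonds, bond orders are Wiberg bond orders in the IAO basis.

Start at the reactant end and look at the distance from H7 to the oxygen, and at the two bonds that are to be given up. There, 3% into the stretch of the path in which the bonds change, the electronic energy at B3LYP-D3(BJ)/def2-SVP in the gas phase stands at 2.6 kcal/mol above the minimum at the reactant end of the path; H7-O4 is 1.81 Å long (bond order 0.08), H7-C7 is 1.12 Å long (0.82), C3-S6 is 1.95 Å long (0.81).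

Next to be found is the top of the profile. According to the calculation, the transition state lies at 32% of the stretch of the path in which the bonds change. The thing to look at in the molecule there is the place of H7 between its two partners, set against the link from carbon to sulfur: 32% into the stretch of the path in which the bonds change, the electronic energy at B3LYP-D3(BJ)/def2-SVP in the gas phase stands at 15.5 kcal/mol above the minimum at the reactant end of the path; H7-O4 is 1.19 Å long (bond order 0.49), H7-C7 is 1.46 Å long (0.37), C3-S6 is 2.10 Å long (0.65). The climb to this point comes out as a barrier of 15.5 kcal/mol in electronic energy above the minimum at the reactant end of the path at B3LYP-D3(BJ)/def2-SVP in the gas phase. Single-point energies on the same geometries give a barrier of 24.7 kcal/mol in electronic energy above the minimum at the reactant end of the path at ωB97M-V/def2-TZVP//B3LYP-D3(BJ)/def2-SVP in the gas phase.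

Now the question of sequence. For the two bonds to the hydrogen, along the path H7-C7 and H7-O4 change together. For the new bond to oxygen and the bond to sulfur, along the path C3-S6 lags behind H7-O4. As to the number of stages, the path runs in one stage.

What remains is the product end of the path, where the points of interest are the separation of the sulfur from C3 and the position of H7 on the oxygen. Here, 99% into the stretch of the path in which the bonds change, the electronic energy at B3LYP-D3(BJ)/def2-SVP in the gas phase stands at 5.9 kcal/mol above the minimum at the reactant end of the path; H7-O4 is 0.99 Å long (bond order 0.80), H7-C7 is 2.00 Å long (0.06), C3-S6 is 2.76 Å long (0.15).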